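Notes to self, one step, starting from the drawing: `C[C:7]#[N+:8][S-:2].CC(=O)O[C:6]1=[CH:5]CCC1>>CC(=O)O[C@@:6]12CCC[C@@H:5]1[S:2][N:8]=[C:7]2C`. The small molecule is a linear chain: a methyl group sits on C7, C7 is joined to N8, and S2 stands at the end, with the formal positive charge on N8 and the negative one on S2. The other molecule is a five-membered ring whose double bond runs between C6 and C5. An acetoxy group sits on C6, and C5 carries one hydrogen. C7-C6 forms and S2-C5 forms. C6-C5 drops to a single bond, and C7-N8 ends up drawn as a double bond. The product is two fused five-membered rings, with the ester oxygen still on the ring carbon that now joins the new ring.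

As drawn, from left to right, this step is a 1,3-dipolar cycloaddition of a nitrile sulfide to an alkene.

The forecaster reasoned that the quaternary centre forming at C6 would raise the barrier. It also thought that the ring would force the alkene carbons to pyramidalize. The forecaster argued that a very reactive dipole with a small energy gap to alkenes would offset both costs. For the energy of the whole step, the forecaster reasoned that two new sigma bonds would replace two pi bonds. It expected the charge-separated dipole to gain by becoming a neutral ring. It thought that the fused ring system and the weak carbon-sulfur and nitrogen-sulfur bonds would temper that gain.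

Now the energies. Unless something else is named, an energy here is an electronic energy at ωB97M-V/def2-TZVP on geometries from B3LYP-D3(BJ)/def2-SVP in the gas phase, and a barrier is counted from the separated molecules. The calculation gives a barrier in electronic energy above the separated molecules at ωB97M-V/def2-TZVP//B3LYP-D3(BJ)/def2-SVP in the gas phase that comes to 11.9 kcal/mol. On the height of the climb, the blind forecast of 12.0 kcal/mol for the barrier in electronic energy above the separated molecules at ωB97M-V/def2-TZVP//B3LYP-D3(BJ)/def2-SVP in the gas phase was 0.1 kcal/mol too high, which counts as a hit.

Where does the count start, though? The two partners also form a complex, the minimum at the reactant end of the path. That start gives a barrier in electronic energy above the complex of the two partners at ωB97M-V/def2-TZVP//B3LYP-D3(BJ)/def2-SVP in the gas phase that comes to 20.7 kcal/mol. Counted from the complex of the two partners the barrier in electronic energy at B3LYP-D3(BJ)/def2-SVP in the gas phase is 10.2 kcal/mol higher than counted from the separated molecules. Keep basis-set superposition in mind: with a double-zeta basis, partners that sit close use each other's basis functions, so the complex and the saddle point both come out a few kcal/mol too low relative to the separated molecules.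

Next question: what happens when the geometries stay put and the method changes? With the saddle point and the minima on both sides kept as optimised at B3LYP-D3(BJ)/def2-SVP, the barrier in electronic energy above the separated molecules in the gas phase comes to 6.5 kcal/mol at B3LYP-D3(BJ)/def2-SVP, 6.9 kcal/mol at B3LYP-D3(BJ)/6-31G(d), 9.7 kcal/mol at B3LYP-D3(BJ)/def2-TZVP, 11.7 kcal/mol at M06-2X/6-311+G(d,p) and 11.9 kcal/mol at ωB97M-V/def2-TZVP. Now the shifts, one method at a time. Set against B3LYP-D3(BJ)/def2-SVP, B3LYP-D3(BJ)/6-31G(d)//B3LYP-D3(BJ)/def2-SVP moves the barrier, counted from the separated molecules, by 0.4 kcal/mol, which counts as about the same, both in electronic energy in the gas phase. Same reference for the next one: set against B3LYP-D3(BJ)/def2-SVP, B3LYP-D3(BJ)/def2-TZVP//B3LYP-D3(BJ)/def2-SVP raises the barrier, counted from the separated molecules, by 3.1 kcal/mol, both in electronic energy in the gas phase. And for the third, set against B3LYP-D3(BJ)/def2-SVP, M06-2X/6-311+G(d,p)//B3LYP-D3(BJ)/def2-SVP raises the barrier, counted from the separated molecules, by 5.1 kcal/mol, both in electronic energy in the gas phase.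

Last, where the step leads. The two sides differ by a reaction energy of -52.4 kcal/mol in electronic energy between the separate, relaxed molecules of the two sides at ωB97M-V/def2-TZVP//B3LYP-D3(BJ)/def2-SVP in the gas phase. The blind forecast of -42.0 kcal/mol for the reaction energy in electronic energy between the separate, relaxed molecules of the two sides at ωB97M-V/def2-TZVP//B3LYP-D3(BJ)/def2-SVP in the gas phase was 10.4 kcal/mol too high. The path has a reaction energy of -42.0 kcal/mol in electronic energy between the minima at the two ends of the path at ωB97M-V/def2-TZVP//B3LYP-D3(BJ)/def2-SVP in the gas phase. The optimisation level has a reaction energy of -32.8 kcal/mol in electronic energy between the minima at the two ends of the path at B3LYP-D3(BJ)/def2-SVP in the gas phase.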